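The bonds to track in `C[N:5]([C:9](CC#N)=[O:3])[SiH:4](C)C>>C/[N:5]=[C:9](\CC#N)[O:3][SiH:4](C)C`: Si4-O3 forms and Si4-N5 breaks. N5-C9 rises to a double bond and C9-O3 drops to a single bond. As drawn, from left to right, this step is a 1,3-shift of a silyl group from nitrogen to oxygen. Reading the drawn structures: silicon carries its hydrogen and its two methyl groups on both sides, N5 keeps its methyl group, and C9 keeps the methylene that bears the cyano group. So the silyl group is the one thing that changes partner.

Questions for this step. How high is the saddle point between the two ends? When I write down "the barrier", which number do I mean, given that one saddle point can be quoted in several kinds of energy? And where does the step end up relative to the reactant?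

Convention for these notes: what follows is electronic energy at ωB97M-V/def2-TZVP on geometries from B3LYP-D3(BJ)/def2-SVP in the gas phase wherever nothing else is named, with each barrier counted from the reactant at its lowest located minimum.

Starting from the bare electronic energy, the calculation finds a 17.1 kcal/mol barrier in electronic energy above the reactant at its lowest located minimum at ωB97M-V/def2-TZVP//B3LYP-D3(BJ)/def2-SVP in the gas phase. Putting in zero-point energy gives a 16.4 kcal/mol barrier in electronic energy with zero-point energy above the reactant at its lowest located minimum at ωB97M-V/def2-TZVP//B3LYP-D3(BJ)/def2-SVP in the gas phase. Counted as a shift, going from electronic energy to electronic energy with zero-point energy at B3LYP-D3(BJ)/def2-SVP in the gas phase moves the barrier, counted from the reactant at its lowest located minimum, by 0.7 kcal/mol, which counts as about the same.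

Next kind on the list is enthalpy. The enthalpy of activation is the difference in enthalpy between the saddle point and the reactant, with zero-point and thermal energy counted on both sides. For this step the figure is a 16.1 kcal/mol barrier in enthalpy above the reactant at its lowest located minimum at ωB97M-V/def2-TZVP//B3LYP-D3(BJ)/def2-SVP in the gas phase. In shift form, going from electronic energy to enthalpy at B3LYP-D3(BJ)/def2-SVP in the gas phase moves the barrier, counted from the reactant at its lowest located minimum, by 1.0 kcal/mol, which counts as about the same.

Free energy comes after that, and here the saddle point stands at a 16.7 kcal/mol barrier in free energy (harmonic, 1 atm) above the reactant at its lowest located minimum at ωB97M-V/def2-TZVP//B3LYP-D3(BJ)/def2-SVP in the gas phase. As a shift for this kind, going from electronic energy to free energy (harmonic, 1 atm) at B3LYP-D3(BJ)/def2-SVP in the gas phase moves the barrier, counted from the reactant at its lowest located minimum, by 0.4 kcal/mol, which counts as about the same.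

The low modes get their own treatment in the next figure, a 16.6 kcal/mol barrier in free energy (low modes after Grimme, 1 atm) above the reactant at its lowest located minimum at ωB97M-V/def2-TZVP//B3LYP-D3(BJ)/def2-SVP in the gas phase.

Then the standard state, where the harmonic figure becomes a 16.7 kcal/mol barrier in free energy (harmonic, 1 M) above the reactant at its lowest located minimum at ωB97M-V/def2-TZVP//B3LYP-D3(BJ)/def2-SVP in the gas phase. With the low modes after Grimme, that switch gives a 16.6 kcal/mol barrier in free energy (low modes after Grimme, 1 M) above the reactant at its lowest located minimum at ωB97M-V/def2-TZVP//B3LYP-D3(BJ)/def2-SVP in the gas phase.

Now the far end of the path. The step has a 2.9 kcal/mol reaction energy in electronic energy between the minima at the two ends of the path at ωB97M-V/def2-TZVP//B3LYP-D3(BJ)/def2-SVP in the gas phase. It also has a 4.6 kcal/mol reaction energy in electronic energy between the minima at the two ends of the path at B3LYP-D3(BJ)/def2-SVP in the gas phase.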